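`[H]/N=[C:9](/[NH:5][CH:3]=O)[CH3:7]`

The bonds to be made and broken, C7-C3, C7-C9 and N5-C3, are read from the drawn reaction `[H]/N=[C:9](/[NH:5][CH:3]=O)[CH3:7]>>O=[CH:3][CH3:7].N=[C:9]=[NH:5]`. This step is classed by the bonds that change in it: a carbon-carbon bond forms, a carbon-carbon bond breaks, a carbon-nitrogen bond breaks and a carbon-nitrogen single bond becomes a double bond; the other members are steps that start from one molecule, taken from two public data sets and computed anew, that share this pattern. The sorting looks at the changing bonds and at which of them share an atom, at nothing beyond in the molecule; the members hold up to 10 non-hydrogen atoms. The reactant `[H]/N=[C:9](\[CH3:7])[NH:5][CH:3]=O` is a single molecule with no ring as drawn, and none of its atoms bears a formal charge. Its centre is C9, which bears three neighbours: the methyl carbon C7, an imine nitrogen with one hydrogen, and N5. C7 has three hydrogens, and C9 is its one heavy neighbour. N5 carries a hydrogen of its own and links C9 to C3. C3 is a formyl carbon, with one hydrogen and a double bond to oxygen. In the drawing C7 and C3 stand three bonds apart, through C9 and N5. At the saddle point the reacting atoms C7, C3, N5 and C9 form a ring of four atoms. One molecule gives two. C7-C3 is the new bond of acetaldehyde, `[CH3:7][CH:3]=O`, and C3 there bears the methyl group in the place of N5. With C7-C9 and N5-C3 broken, C9 bears nitrogen alone: C9-N5 rises to a double bond, and C9 is the centre of the carbodiimide `N=C=N`, with a double bond to each of its two nitrogens. Both barriers count from the minimum at the reactant end of the path, at B3LYP-D3(BJ)/def2-SVP, with geometries and harmonic frequencies of that level, as an ideal gas at 298.15 K and 1 atm; in this class one molecule passes through the saddle point. A Gibbs free energy of activation adds to the electronic barrier the changes in zero-point energy, thermal enthalpy and, times minus the temperature, entropy. A correction of -4.5 kcal/mol leads from this step's barrier of 95.2 kcal/mol in electronic energy to 90.7 kcal/mol in free energy. Taken alone the entropy term amounts to -0.2 kcal/mol; with one molecule, translation is kept and rotation nearly so, and what changes is vibration. The class is counted over 151 steps: their median correction is -3.0 kcal/mol, and four in five of them fall between -4.1 kcal/mol and -1.5 kcal/mol; the step told here lies under that range. An estimate for a further step of the class: its electronic barrier with 3.0 kcal/mol taken off, give or take 1.5 kcal/mol; at least four counted steps in five bear that out. Applied here the rule yields 92.2 kcal/mol, the calculation 90.7 kcal/mol; that leaves 1.5 kcal/mol, which is inside the margin; the margin is the greater distance from the median to an end of the range, so a step past the end nearer the median may still fall inside it.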